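As drawn, the reaction is `C/C(Cl)=[C:9](/[NH+:6]1CCCC1)[O-:3].[OH2:4]>>C/C(Cl)=[C:9](/[N:6]1CCCC1)[OH:3].[OH2:4]`. On the left, C9 carries O3 with a formal negative charge and N6 with a formal positive charge. N6 also bears H6 and belongs to a saturated ring. That ring holds five atoms. C9 is double-bonded to a carbon that carries a chlorine atom and a methyl group. As drawn, from left to right, this step is a proton transfer step of an addition of a nitrogen nucleophile to a heterocumulene (the proton moves in the zwitterion over one relay molecule). Partner A is `C/C(Cl)=[C:9](\[O-:3])[NH+:6]1CCCC1`, which bears H6, O3, N6 and C9, and partner B is `[OH2:4]`, which bears O4 and H4.

Which bonds have to change? H6 leaves N6 and joins O4, and H4 leaves O4 and joins O3. H6-O4 and O3-H4 form; H6-N6 and O4-H4 break. O3 gains a hydrogen and N6 gives one up, so neither atom bears a formal charge on the right. O4 still bears two hydrogens there, one of them now the former H6.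

Does this relay run in one stage, or does an intermediate lie between the two transfers? The path runs in one stage.

What does the saddle point look like, and how far do the moving hydrogens stand from their old and new neighbours? The optimised structure has 1.39 Å for H6-O4 and 1.09 Å for O3-H4 and 1.16 Å for H6-N6 and 1.37 Å for O4-H4 at the transition state, with a single imaginary frequency of 554i cm-1. The two bonds that break start out with an H6-N6 distance of 1.04 Å at the reactant end of the path and an O4-H4 distance of 1.00 Å. The two that form reach an H6-O4 distance of 0.99 Å at the product end of the path and an O3-H4 distance of 0.98 Å.

By bond order is meant the Wiberg bond order in the IAO basis, by charge the IAO charge, at B3LYP-D3(BJ)/ma-def2-SVP (with p functions on hydrogen). Which transfer stands further along at the saddle point, H4 on its way to O3 or H6 on its way to O4? At the transition state, O3-H4 is further along than H6-N6, and at the transition state, H6-O4 is less advanced than O4-H4. Counted in percent, O3-H4 stands at 67% of its change in bond order at the transition state, and H6-N6 stands at 32% of its change in bond order.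

Where between reactant and product does this saddle point lie? The four forming and breaking bonds have made 49% of their change in bond order on average, and the transition state is central.

One hydrogen passes from partner A to partner B, and another passes from partner B to partner A. Which partner has given up charge at the saddle point? Partner A has given up 0.17 e of charge at the transition state, and partner B has taken up 0.17 e of charge at the transition state.

How high is the climb? Unless something else is named, an energy here is an electronic energy at B3LYP-D3(BJ)/def2-TZVP on geometries from B3LYP-D3(BJ)/ma-def2-SVP (with p functions on hydrogen) in a conductor-like polarizable continuum model of water and a barrier is counted from the complex of the two partners; the geometries were optimised in that medium too. The calculation finds an 8.9 kcal/mol barrier above the complex of the two partners, in electronic energy at B3LYP-D3(BJ)/def2-TZVP//B3LYP-D3(BJ)/ma-def2-SVP (with p functions on hydrogen) in a conductor-like polarizable continuum model of water.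

What does it cost to bend each partner into shape, and what comes back once the two interact? The 13.6 kcal/mol of electronic energy to distort partner A, the 44.2 kcal/mol of electronic energy to distort partner B and the electronic interaction energy of -54.0 kcal/mol between them add up to the barrier of 3.8 kcal/mol in electronic energy above the separated molecules at B3LYP-D3(BJ)/ma-def2-SVP (with p functions on hydrogen) in a conductor-like polarizable continuum model of water.

Where does the step end? The computed path closes with a reaction energy of -0.3 kcal/mol between the minima at the two ends of the path, in electronic energy at B3LYP-D3(BJ)/def2-TZVP//B3LYP-D3(BJ)/ma-def2-SVP (with p functions on hydrogen) in a conductor-like polarizable continuum model of water.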